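`COc1cccc([CH2:7][CH2:5][S@@:4](C)=[O:2])c1>>COc1cccc([CH:7]=[CH2:5])c1.C[S:4][OH:2]`

`C[S@@:4](=[O:2])[CH2:5][CH2:7]C=O>>C[S:4][OH:2].O=C[CH:7]=[CH2:5]`

The two reactions drawn here belong to one class: read from left to right, each is a sulfoxide syn elimination.

One group changes between the two drawings: the group on C7 is a 3-methoxyphenyl ring in the 3-methoxyphenyl member and a formyl group in the formyl member. Everything else in the two starting materials is the same. Each is a methyl sulfoxide: S4 carries a methyl group, the oxygen O2 and the methylene carbon C5. C5 is joined to C7, a second methylene carbon, and C7 holds H7. In the 3-methoxyphenyl member, the methoxy group stands meta to the chain on the benzene ring. In the formyl member, C7 is bonded directly to the aldehyde carbon. In both reactions H7-O2 forms, while H7-C7 and C5-S4 break. C7-C5 rises to a double bond, and S4-O2 drops to a single bond. The changed group therefore sits directly on a reacting atom: C7 gives up H7 and ends up in the new double bond. Each reaction gives two products. One is the same sulfenic acid for both members, in which S4 keeps its methyl group and O2 now carries the former H7. The other is an alkene with C5 as its methylene end and the changed group still on C7.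

The geometries come from B3LYP-D3(BJ)/def2-SVP for both levels; at 1.0 kcal/mol or less a gap counts as too close to call; for either member a barrier is the height above the reactant at its lowest located minimum; electronic energy and the gas phase hold for every barrier here.

For the 3-methoxyphenyl member the barrier at M06-2X/def2-TZVP is 34.1 kcal/mol, for the formyl member it is 20.4 kcal/mol: the two lie 13.7 kcal/mol apart, and the formyl member has the lower barrier.

The 3-methoxyphenyl member comes to a barrier of 35.7 kcal/mol at ωB97M-V/def2-TZVP, the formyl member to one of 22.2 kcal/mol: the two lie 13.5 kcal/mol apart, and the formyl member has the lower barrier.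

Set against M06-2X/def2-TZVP, ωB97M-V/def2-TZVP moves the 3-methoxyphenyl member's barrier by +1.6 kcal/mol and the formyl member's by +1.8 kcal/mol; the gap between the two, counted as the formyl member's barrier less the 3-methoxyphenyl member's, changes from -13.7 kcal/mol to -13.5 kcal/mol, by 0.2 kcal/mol.

Across 72 counted pairs of 66 reactions in this class, a barrier's move has a median size of 1.7 kcal/mol, a gap's move one of 0.1 kcal/mol, and eight of ten gaps move by no more than 0.4 kcal/mol; where the gap is called at M06-2X/def2-TZVP, in 55 pairs, the order holds at ωB97M-V/def2-TZVP in 55, turns in none and is too close to call in none; the count holds this pair too.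

Where a further pair of the class comes in, the gap at ωB97M-V/def2-TZVP is estimated as the gap at M06-2X/def2-TZVP, plus or minus 0.4 kcal/mol in eight cases of ten; the barriers themselves move at least twice as far: 1.7 kcal/mol in the median against 0.1 kcal/mol; the 0.4 kcal/mol comes from the spread of the gaps' moves and holds nothing of the error of either level.

This pair's own move of the gap, 0.2 kcal/mol, lies within the 0.4 kcal/mol of eight in ten; and the order stands: the lower barrier is the formyl member's at M06-2X/def2-TZVP and at ωB97M-V/def2-TZVP.

How often such an estimate holds was counted on some computed cases of the class; for further cases it may hold less often.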